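The bonds to be made and broken are read from `C[Si](C)(C)[C:7]1=[CH:5][C@H:2](C)[C:3](=[O:4])[CH2:6]1>>C[Si](C)(C)[C:7](/[CH:5]=[CH:2]/C)=[CH2:6].[C-:3]#[O+:4]`. As drawn, from left to right, this step is a cheletropic loss of carbon monoxide from a cyclic ketone to a diene. The ketone `C[C@H:2]1[CH:5]=[C:7]([Si](C)(C)C)[CH2:6][C:3]1=[O:4]` has a five-membered carbon ring, closed by the atoms C3, C2, C5, C7 and C6. C3 is the carbonyl carbon and carries O4 by a double bond. Its two ring neighbours differ. C2 is a stereocentre that bears a methyl group and one hydrogen and is joined to C5, whereas C6 is a methylene group joined to C7. C5 bears one hydrogen and C7 bears the trimethylsilyl group, and the one carbon-carbon double bond of the ring lies between these two atoms. Two bonds break, C2-C3 and C6-C3, both at the carbonyl carbon. No bond forms between atoms that are unbonded in the ketone, and every other change is one of bond order. C3 departs with O4 as carbon monoxide, `[C-:3]#[O+:4]`, drawn with a formal negative charge on C3 and a formal positive charge on O4, and C3-O4 rises to a triple bond. The four carbons C2, C5, C7 and C6 remain in the diene `[CH2:6]=[C:7](/[CH:5]=[CH:2]/C)[Si](C)(C)C`, and neither product has a ring. In the diene, C2-C5 rises to a double bond, drawn trans, and C2 keeps its methyl group and its hydrogen, with no stereocentre left. C7-C6 rises to a double bond, with C6 as a methylene end, and C5-C7 drops to a single bond. C7 still bears the trimethylsilyl group. Counted from the reactant at its lowest located minimum; in this class one molecule passes through the saddle point; all at B3LYP-D3(BJ)/def2-SVP in the gas phase, the geometries and harmonic frequencies too. Added here is the change in zero-point energy, the energy that a molecule's vibrations keep even at absolute zero. A correction of -2.5 kcal/mol leads from 51.4 kcal/mol in electronic energy to 48.9 kcal/mol with zero-point energy. 383 reactions counted for the class: a median correction of -2.5 kcal/mol, four in five between -2.8 kcal/mol and -2.3 kcal/mol. A margin of 0.3 kcal/mol around the electronic barrier less 2.5 kcal/mol took in at least four in five of these reactions: keep it for a further reaction. Here: 51.4 kcal/mol less 2.5 kcal/mol leaves 48.9 kcal/mol, against 48.9 kcal/mol computed: 0.0 kcal/mol apart, inside the margin.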